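In `CO[CH2:6][CH2:5][O:1][C:9](SC)=[S:7]>>CO[CH:6]=[CH2:5].CS[C:9](=[O:1])[SH:7]`, the bond to be made is H6-S7, and the bonds to be broken are H6-C6 and C5-O1. The step drawn here, read from left to right, is a Chugaev elimination. The reactant `CO[CH2:6][CH2:5][O:1][C:9](=[S:7])SC` is a dithiocarbonate ester. Its carbon C9 bears the thione sulfur S7, a methylthio group and the ester oxygen O1, and O1 is joined to the methylene carbon C5, which is joined to C6. C6 carries a methoxy group and the hydrogen H6, which passes to S7. At the saddle point the reacting atoms H6, C6, C5, O1, C9 and S7 form a ring of six atoms. C6-C5 rises to a double bond, O1-C9 rises to a double bond, and C9-S7 drops to a single bond. The products are the enol ether `[CH2:5]=[CH:6]OC`, with its methoxy group on the alkene carbon C6, and `CS[C:9](=[O:1])[SH:7]`, in which C9 bears the carbonyl oxygen O1, the methylthio group and a thiol sulfur S7 carrying the former H6. Barriers from the reactant at its lowest located minimum, in electronic energy, in the gas phase, on geometries optimised at B3LYP-D3(BJ)/def2-SVP. -1.5 kcal/mol: by so much this step's barrier moves from B3LYP-D3(BJ)/def2-SVP, 39.4 kcal/mol, to B3LYP-D3(BJ)/def2-TZVP, 37.9 kcal/mol. The 105 steps of its class computed alike show -1.6 kcal/mol in the median for that change, eight of ten between -2.3 kcal/mol and -1.0 kcal/mol: this step lies inside that span. For a next step computed alike expect the barrier at B3LYP-D3(BJ)/def2-TZVP within 0.7 kcal/mol of its barrier at B3LYP-D3(BJ)/def2-SVP plus the class's median: it held in eight of ten or more of these steps. With nothing added this step's barriers at B3LYP-D3(BJ)/def2-SVP and at B3LYP-D3(BJ)/def2-TZVP lie 1.5 kcal/mol apart; once the median is added the distance is 0.1 kcal/mol (the sum: 37.8 kcal/mol): within the allowance. This step is one of the 105 steps counted.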